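`COC[CH:4]=[CH2:7].N#Cc1cccc([C:1](=[O:9])[O:5][OH:10])c1>>COC[C@@H:4]1[CH2:7][O:10]1.N#Cc1cccc([C:1]([OH:9])=[O:5])c1`

`COC[CH:4]=[CH2:7].Fc1cc(F)cc([C:1](=[O:9])[O:5][OH:10])c1>>COC[C@H:4]1[CH2:7][O:10]1.Fc1cc(F)cc([C:1]([OH:9])=[O:5])c1`

Taken from left to right as drawn, each of the two reactions is an epoxidation of an alkene by a peracid (the Prilezhaev reaction).

The 3-cyanophenyl member and the 3,5-difluorophenyl member share one alkene on the left-hand side, `[CH2:7]=[CH:4]COC`, whose double bond joins C4 to the terminal carbon C7; C4 carries the methoxymethyl group. Beside the alkene stands, in each member, a peracid: C1 is doubly bonded to O9 and singly bonded to O5, O5 is bonded to O10, and O10 is bonded to H10. The right-hand side of each reaction holds two molecules, an epoxide and a carboxylic acid. In the epoxide, C4, C7 and O10 form a three-membered ring. In the acid, the former H10 is bonded to O9, and O5 is the doubly bonded oxygen on C1. In both reactions the new bonds are C7-O10, C4-O10 and H10-O9, while O10-H10 and O10-O5 are gone. As drawn, C7-C4 drops to a single bond, C1-O9 drops to a single bond, and O5-C1 rises to a double bond.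

The group that is changed is the aryl ring on C1: 3-cyanophenyl in one member, 3,5-difluorophenyl in the other. On each side the ring is bonded directly to C1, an atom whose bonds change. The cyano group and the two fluorines stand on ring carbons meta to the one bearing C1, further off from the atoms whose bonds change.

A reaction energy is, for both members, the difference between the separate, relaxed molecules of the two sides, left-hand side subtracted from right-hand side; lower means further towards the negative; at 1.0 kcal/mol or less apart, two reaction energies are too close to call; structures are not part of the comparison: reactants and products are those optimised at B3LYP-D3(BJ)/def2-SVP for both levels; what is compared throughout is the electronic reaction energy in the gas phase.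

The reaction energies at B3LYP-D3(BJ)/def2-SVP are -49.8 kcal/mol (the 3-cyanophenyl member) and -48.8 kcal/mol (the 3,5-difluorophenyl member): a difference of 1.0 kcal/mol, too close to call.

Taken at B3LYP-D3(BJ)/def2-TZVP, the reaction energy is -47.3 kcal/mol in the 3-cyanophenyl member's case and -46.2 kcal/mol in the 3,5-difluorophenyl member's, so that the 3-cyanophenyl member lies 1.1 kcal/mol lower.

Run the 3,5-difluorophenyl member's reaction forwards and the 3-cyanophenyl member's backwards, on paper: the energy of that exchange is the 3,5-difluorophenyl member's reaction energy less the 3-cyanophenyl member's.

On going from B3LYP-D3(BJ)/def2-SVP to B3LYP-D3(BJ)/def2-TZVP the reaction energy of the 3-cyanophenyl member shifts by +2.5 kcal/mol, the one of the 3,5-difluorophenyl member by +2.6 kcal/mol; that takes the difference from +1.0 kcal/mol to +1.1 kcal/mol: a change of 0.1 kcal/mol.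

From 412 reactions of this class 570 pairs were formed and counted: by size, reaction energies shift by 2.9 kcal/mol in the median and differences change by 0.2 kcal/mol; eight in ten differences change by no more than 0.5 kcal/mol; for the 314 pairs that can be ranked at B3LYP-D3(BJ)/def2-SVP, the ranking at B3LYP-D3(BJ)/def2-TZVP is the same in 302, reversed in none and too close to call in 12; this pair is one of the pairs counted for the class.

For one more pair from the class, the difference at B3LYP-D3(BJ)/def2-TZVP can be put equal to the one at B3LYP-D3(BJ)/def2-SVP, a rule that is off by 0.5 kcal/mol or less eight times out of ten; the lower member stays the lower in 302 of 314 pairs that can be ranked; single reaction energies are shifted at least twice as much, 2.9 kcal/mol against 0.2 kcal/mol in the median; the accuracy of either level is not what these counts test.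

Held against that rule, this pair's difference changes by 0.1 kcal/mol, within the rule's 0.5 kcal/mol; and a ranking is possible at B3LYP-D3(BJ)/def2-TZVP (the 3-cyanophenyl member lower) but not at B3LYP-D3(BJ)/def2-SVP.

How often such an estimate holds was counted on some computed cases of the class; for further cases it may hold less often.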